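What did the forecaster have in front of it? It saw the two structures, the bonds that change, the level, the medium and what was asked. The numbers of the calculation stayed hidden from it. Let us put the same drawing on the board: `CCO/[C:4]([C:6](C(F)(F)F)=[O:1])=[C:5](\C)[O:9][C:2](C)=O>>CCO/[C:4](=[C:6](\C(F)(F)F)[O:1][C:2](C)=O)[C:5](C)=[O:9]`.

As drawn, from left to right, this step is a 1,5-shift of an acyl group between the two oxygens of an enol ester of a 1,3-dicarbonyl compound.

We read the drawing together, left side first. The acetyl carbon C2 sits on O9, and O9 sits on C5. C5 carries a methyl group and is double-bonded to C4. C4 carries the ethoxy group and is joined to C6. C6 carries the trifluoromethyl group and a carbonyl oxygen, O1. Going to the right side, O1-C2 forms and O9-C2 breaks. In the same step C6-C4 rises to a double bond, C4-C5 drops to a single bond, C5-O9 rises to a double bond and O1-C6 drops to a single bond.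

Now we follow the forecaster. The forecaster pictured O1 attacking C2 and O9 letting go in the same motion. It reasoned, mistakenly, that the ethoxy group on C4 should push electron density toward O1, when in the reactant that group donates toward C5 and has no resonance path to O1. It thought the trifluoromethyl group on C6 would pull density away from O1, which should leave O1 a moderate nucleophile. The forecaster inferred from that moderate nucleophile a barrier in the middle of the range it had in mind. The forecaster reasoned that the trifluoromethyl group should disfavour the side where the acetyl group sits on the oxygen next to the fluorinated carbon. The two ends of the step should then lie close in energy, and the transition state should sit near the middle of the path. For the geometry the forecaster expected both partial bonds to C2 to be long and nearly equal. O1-C2 should be a little longer than O9-C2, since the weaker nucleophile should trail slightly. It concluded that the transition state would be central.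

Let us turn to the calculation, and fix first what its energies mean. Unless something else is named, an energy here is a free energy (low modes after Grimme, 1 M) at ωB97M-V/def2-TZVP on geometries from B3LYP-D3(BJ)/def2-SVP in the gas phase, and a barrier is counted from the reactant at its lowest located minimum.

How high is the climb? The calculation finds a barrier in free energy (low modes after Grimme, 1 M) above the reactant at its lowest located minimum at ωB97M-V/def2-TZVP//B3LYP-D3(BJ)/def2-SVP in the gas phase that comes to 19.2 kcal/mol. The blind forecast of 24.0 kcal/mol for the barrier in free energy (low modes after Grimme, 1 M) above the reactant at its lowest located minimum at ωB97M-V/def2-TZVP//B3LYP-D3(BJ)/def2-SVP in the gas phase was 4.8 kcal/mol too high. For the step as a whole we get a reaction energy of 0.3 kcal/mol in free energy (low modes after Grimme, 1 M) between the separate, relaxed molecules of the two sides at ωB97M-V/def2-TZVP//B3LYP-D3(BJ)/def2-SVP in the gas phase. The saddle point has a single imaginary frequency of 398i cm-1, and the path runs in one stage.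

We stay at the saddle point and take the bond that forms. Its end point is O1-C2 measuring 1.39 Å at the product end of the path. The optimised structure has O1-C2 measuring 1.76 Å at the transition state. The forecast of 1.95 Å for O1-C2 was 0.19 Å too long.

Now the bond that breaks, which starts from O9-C2 measuring 1.38 Å at the reactant end of the path. On the saddle point we read O9-C2 measuring 1.77 Å at the transition state. The forecast of 1.90 Å for O9-C2 was 0.13 Å too long, which counts as a hit. Set side by side, O1-C2 at the transition state, 1.76 Å, and O9-C2, 1.77 Å, are about the same.

Next we need a yardstick for the bonds. By bond order is meant the Wiberg bond order in the IAO basis, by charge the IAO charge, at B3LYP-D3(BJ)/def2-SVP. The two bonds to C2 show O1-C2 with a bond order of 0.45 at the transition state and O9-C2 with a bond order of 0.45. Along the carbon chain we read C6-C4 with a bond order of 1.36 and C4-C5 with a bond order of 1.26. The two carbon-oxygen bonds of the chain show O1-C6 with a bond order of 1.39 and C5-O9 with a bond order of 1.43.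

For the charges we set the two ends of the question beside each other, with O9 with a charge of -0.33 e at the reactant end of the path and O9 with a charge of -0.38 e at the transition state. The acetyl carbon has C2 with a charge of 0.54 e at the reactant end of the path and C2 with a charge of 0.55 e at the transition state.

How far have the two bonds at C2 come? O1-C2 stands at 46% of its change in bond order, and O9-C2 stands at 55% of its change in bond order. On average the two forming and breaking bonds stand at 50% of their change in bond order. In the motion across the saddle, O1-C2 makes up 49% of the stretching of the two forming and breaking bonds in the imaginary mode, and O9-C2 makes up 51% of the stretching of the two forming and breaking bonds in the imaginary mode. The calculation also gives a synchronicity of 0.91 at the transition state. As for the look of the transition state, the blind forecast that the transition state would be central holds: this is a central transition state.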